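The forecaster thought first of the five-membered ring and of what it would give up. The step as drawn is this: `CC(C)(C)[C@@:2]1(C)[CH:5]=[CH:9][CH2:6][S:4]1(=O)=O>>CC(C)(C)/[C:2](C)=[CH:5]\[CH:9]=[CH2:6].O=[S:4]=O`. As drawn, from left to right, this step is a cheletropic loss of sulfur dioxide from a 3-sulfolene to a diene.

Start with what the drawing offers. Sulfur S4 sits in the ring between C2 and C6 and carries two oxygens. C2 bears a tert-butyl group and a methyl group, while C6 is a plain methylene. C5 and C9 share the ring's double bond. On the way to the products, C2-S4 and C6-S4 break and sulfur dioxide leaves. C2-C5 rises to a double bond, C9-C6 rises to a double bond, and C5-C9 drops to a single bond. The open chain that remains is a diene with the tert-butyl group and the methyl group on its inner end, at C2, and a bare methylene at the other end, at C6.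

The forecaster reasoned that both carbon-sulfur bonds would break in one concerted step. It judged the path to be symmetry allowed, so no extra penalty should arise. The cost of the climb should come mainly from stretching two strong carbon-sulfur bonds before the conjugation of the diene paid anything back. The forecaster expected the tert-butyl group to ease that climb somewhat. The two ends of the ring were not expected to behave alike. The forecaster argued that C2, with its two carbon groups, could bear partial radical or cationic character far better than the methylene C6. It concluded that C2-S4 should stretch further by the saddle point, and that C6-S4 should stay closer to its normal length. The forecaster pictured a saddle point with both bonds stretched and the diene not yet conjugated. It judged that such a geometry would be central between reactant and product. On this reasoning the forecaster guessed one figure for the barrier, and it guessed a distance for each carbon-sulfur bond.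

Now to the calculation. What follows is electronic energy at ωB97M-V/def2-TZVP on geometries from B3LYP-D3(BJ)/def2-SVP in the gas phase wherever nothing else is named, with each barrier counted from the minimum at the reactant end of the path. How high is the climb? The calculation gives a barrier of 41.4 kcal/mol in electronic energy above the minimum at the reactant end of the path at ωB97M-V/def2-TZVP//B3LYP-D3(BJ)/def2-SVP in the gas phase. The blind forecast of 28.0 kcal/mol for the barrier in electronic energy above the minimum at the reactant end of the path at ωB97M-V/def2-TZVP//B3LYP-D3(BJ)/def2-SVP in the gas phase lies 13.4 kcal/mol under the calculated value. Across the whole step comes a reaction energy of 18.1 kcal/mol in electronic energy between the minima at the two ends of the path at ωB97M-V/def2-TZVP//B3LYP-D3(BJ)/def2-SVP in the gas phase. The path runs in one stage.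

Next, the two bonds that have to go. The ring in the optimised reactant has a C2-S4 distance of 1.91 Å at the reactant end of the path and a C6-S4 distance of 1.84 Å. The optimised saddle point has a C2-S4 distance of 2.52 Å at the transition state, and the forecast of 2.55 Å for C2-S4 is 0.03 Å longer than the calculated value and counts as a hit. The bond on the methylene side of sulfur stands at a C6-S4 distance of 2.36 Å. The forecast of 2.25 Å for C6-S4 is 0.11 Å shorter than the calculated value and counts as a hit.

Distances are one measure of a bond, and electron counts are another. Charges are IAO charges and bond orders are Wiberg bond orders in the IAO basis, at B3LYP-D3(BJ)/def2-SVP. The saddle point has C2-S4 with a bond order of 0.24 at the transition state and C6-S4 with a bond order of 0.31. The three carbon-carbon bonds of the chain stand at C2-C5 with a bond order of 1.37, C9-C6 with a bond order of 1.40 and C5-C9 with a bond order of 1.48.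

Then the atoms at the two carbon-sulfur bonds. The substituted carbon starts with -0.13 e on C2 at the reactant end of the path and comes to 0.03 e on C2 at the transition state. The methylene carbon has -0.43 e on C6 at the reactant end of the path, then -0.33 e on C6 at the transition state. Sulfur has 1.86 e on S4 at the reactant end of the path, then 1.43 e on S4 at the transition state.

How far along the road does the saddle point stand? C2-S4 stands at 70% of its change in bond order, and C6-S4 stands at 59% of its change in bond order. On average the two breaking bonds stand at 64% of their change in bond order. The calculation also assigns the step a synchronicity of 0.91 at the transition state. The blind forecast that the transition state would be central does not hold: the saddle point is late.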